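The diene `[CH2:2]=[CH:7][C:5](=[CH2:9])C1CC1` carries a cyclopropyl group on C5, an inner carbon of the diene. C5 is bonded to the methylene end C9 and to C7, and C7 is bonded to the other methylene end, C2. The group therefore stands right next to C9 and two bonds away from C2. The alkyne `O=[N+]([O-])[C:6]#[C:1]C(F)(F)F` bears a nitro group on C6 and a trifluoromethyl group on C1, and C6 and C1 are joined by the triple bond. Each alkyne carbon has its own substituent and the two diene ends are distinct, so the molecules can combine in two orientations.

In the meta orientation the reaction is `C1CC1[C:5]([CH:7]=[CH2:2])=[CH2:9].O=[N+]([O-])[C:6]#[C:1]C(F)(F)F>>O=[N+]([O-])[C:6]1=[C:1](C(F)(F)F)[CH2:2][CH:7]=[C:5](C2CC2)[CH2:9]1`, and the new bonds are C2-C1 and C9-C6. In the para orientation the reaction is `C1CC1[C:5]([CH:7]=[CH2:2])=[CH2:9].O=[N+]([O-])[C:6]#[C:1]C(F)(F)F>>O=[N+]([O-])[C:6]1=[C:1](C(F)(F)F)[CH2:9][C:5](C2CC2)=[CH:7][CH2:2]1`, and the new bonds are C2-C6 and C9-C1. On either path C7-C5 rises to a double bond, while C2-C7 and C5-C9 drop to single bonds. The triple bond between C1 and C6 becomes a double bond. Each product is a six-membered ring with two ring double bonds, one bearing the cyclopropyl group and the other bearing the nitro and trifluoromethyl groups. At the transition state of each path the reacting atoms form a ring of six atoms. The fork comes down to which alkyne carbon meets which methylene end.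

The forecaster reasoned that the cyclopropyl group would act as a donor through its bent ring bonds and would make C9 the more nucleophilic diene end. It reasoned that the nitro group would pull density toward itself and leave C1 as the more electrophilic alkyne carbon. The forecaster argued that matching these two ends would mean forming C9-C1 first, with C2 closing onto C6. The forecaster expected that positive character on the para path would sit on C5 beside the cyclopropyl group, and that on the meta path it would sit on C7 remote from the donor. The forecaster judged that both effects would push the same way. The forecaster expected that the para path would have the lower barrier.

What follows is electronic energy at ωB97M-V/def2-TZVP on geometries from B3LYP-D3(BJ)/def2-SVP in the gas phase, with each barrier counted from the separated molecules, wherever nothing else is named. The blind forecast that the para path would have the lower barrier does not hold: the barrier in electronic energy above the separated molecules at ωB97M-V/def2-TZVP//B3LYP-D3(BJ)/def2-SVP in the gas phase on the para path, 6.8 kcal/mol, and that on the meta path, 7.0 kcal/mol, are about the same.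

Next come the transition states themselves. By bond order is meant the Wiberg bond order in the IAO basis, by charge the IAO charge, at B3LYP-D3(BJ)/def2-SVP. On the meta path, C2-C1 stands at 18% of its change in bond order at the meta transition state, and C9-C6 stands at 20% of its change in bond order. C9-C6 and C2-C1 are about equally far along at the meta transition state. On the para path, C2-C6 stands at 12% of its change in bond order at the para transition state, and C9-C1 stands at 27% of its change in bond order. The transition state is early in both paths.

The alkyne carbons can be set side by side through their charges. The meta structure has a charge of -0.09 e on C1 at the meta transition state beside a charge of 0.02 e on C6. The para structure has a charge of -0.08 e on C1 at the para transition state beside a charge of 0.01 e on C6. For the methylene ends of the diene, the two paths are about the same in the charge on C2 and the charge on C9, all at the transition state.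

The two barriers can now be placed against each other. The barrier in electronic energy above the separated molecules at ωB97M-V/def2-TZVP//B3LYP-D3(BJ)/def2-SVP in the gas phase of the meta path and that of the para path lie 0.2 kcal/mol apart, which counts as about the same. The para path and the meta path lie too close to name a winner. The two ring products are isomers of each other. The reaction energy in electronic energy between the separate, relaxed molecules of the two sides at ωB97M-V/def2-TZVP//B3LYP-D3(BJ)/def2-SVP in the gas phase on the para path, -87.7 kcal/mol, and that on the meta path, -87.3 kcal/mol, are about the same. A second pair of barriers stands beside these. The barrier in electronic energy above the separated molecules at B3LYP-D3(BJ)/def2-SVP in the gas phase on the para path, 0.5 kcal/mol, and that on the meta path, 0.4 kcal/mol, are about the same.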